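The phenyl member is drawn as `CC(=O)[CH2:5][C@H:8](c1ccccc1)[O:2][CH:1]=[O:3]>>CC(=O)/[CH:5]=[CH:8]/c1ccccc1.[O:2]=[CH:1][OH:3]`, and the trifluoromethyl member as `CC(=O)[CH2:5][C@H:8](C(F)(F)F)[O:2][CH:1]=[O:3]>>CC(=O)/[CH:5]=[CH:8]/C(F)(F)F.[O:2]=[CH:1][OH:3]`. As drawn, from left to right, either reaction is an ester pyrolysis (syn elimination of an acid from a carboxylic or carbonic ester).

One group is all that separates the two drawings: where the phenyl member has a phenyl ring on C8, the trifluoromethyl member has a trifluoromethyl group. Each starting molecule is a ketone that also carries a formate ester. An acetyl group is joined to the methylene carbon C5, C5 is joined to C8, and C8 carries a hydrogen, the changed group and the ester oxygen O2. From O2 the formate runs on to its carbon C1 and its carbonyl oxygen O3. The same thing happens in both members. O3 takes H5 from C5, and the reacting atoms form a ring of six atoms. The new bond is H5-O3; H5-C5 breaks and C8-O2 breaks. C5-C8 rises to a double bond, O2-C1 rises to a double bond, and C1-O3 drops to a single bond. The changed group sits directly on C8, a reacting atom that loses its bond to O2. The products are formic acid, the same in both members, and an unsaturated ketone with the acetyl group on C5 and the phenyl ring or the trifluoromethyl group on C8, trans across the new double bond.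

Every barrier below is an electronic energy in the gas phase; at 1.0 kcal/mol or less a gap counts as too close to call; one set of geometries, from B3LYP-D3(BJ)/def2-SVP, serves both levels; a barrier means, for both members, the height above the reactant at its lowest located minimum. At B3LYP/def2-SVP the barrier is 36.2 kcal/mol for the phenyl member and 42.2 kcal/mol for the trifluoromethyl member: the phenyl member has the lower barrier, by 6.0 kcal/mol. At B3LYP-D3(BJ)/def2-SVP the calculation gives 36.0 kcal/mol for the phenyl member and 41.8 kcal/mol for the trifluoromethyl member; the phenyl member's is the lower by 5.8 kcal/mol. The barriers move by -0.2 kcal/mol for the phenyl member and by -0.4 kcal/mol for the trifluoromethyl member between B3LYP/def2-SVP and B3LYP-D3(BJ)/def2-SVP; the gap between the two, counted as the trifluoromethyl member's barrier less the phenyl member's, changes from +6.0 kcal/mol to +5.8 kcal/mol, by 0.2 kcal/mol. For the 195 pairs counted in this class, which 216 reactions make up, 0.4 kcal/mol is the median size of a barrier's move and 0.3 kcal/mol that of a gap's; eight of ten gaps move by 0.8 kcal/mol or less; the order that is called at B3LYP/def2-SVP, in 141 pairs, stands at B3LYP-D3(BJ)/def2-SVP in 129, is turned round in none and is too close to call in 12; this pair is one of those counted. When a further pair of the class is taken up, carry the gap over from B3LYP/def2-SVP to B3LYP-D3(BJ)/def2-SVP unchanged and allow 0.8 kcal/mol, which covers eight cases of ten; a barrier by itself moves by 0.4 kcal/mol in the median, more than a gap (0.3 kcal/mol) but less than twice as far; the 0.8 kcal/mol comes from the spread of the gaps' moves and says nothing of the error of either level. With 0.2 kcal/mol, the move of this pair's gap lies within the allowance of 0.8 kcal/mol; the order of the two holds, with the phenyl member the lower at B3LYP/def2-SVP as at B3LYP-D3(BJ)/def2-SVP.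

How often such an estimate holds was counted on some computed cases of the class; for further cases it may hold less often.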